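`C[C@@:7]1([CH:8]=O)[CH:1]=[CH:3][CH:2]=[C:5]1Cl>>C[C:7]1=[C:5](Cl)[CH:2]=[CH:3][C@H:1]1[CH:8]=O`

`CCOC(=O)[C:5]1=[CH:2][CH:3]=[CH:1][C@:7]1(C)[CH:8]=O>>CCOC(=O)[C:5]1=[C:7](C)[C@@H:1]([CH:8]=O)[CH:3]=[CH:2]1`

The pair shown is made of two reactions of a single class: from left to right as drawn, a [1,5]-sigmatropic shift of an acyl group around a cyclopentadiene ring each time.

Same in both members: a five-membered carbon ring that runs C7, C1, C3, C2, C5 and back to C7, with a methyl group on C7. Left-hand side: C7 is a ring carbon with four single bonds, to the methyl group, the formyl carbon C8, C1 and C5; C1 carries a hydrogen, and the ring's double bonds are C1-C3 and C2-C5. Right-hand side, for both members: the new bond is C8-C1, and C8-C7 is gone. C1 now carries the formyl group beside its hydrogen. C7-C5 rises to a double bond, as does C3-C2; C1-C3 drops to a single bond, and C2-C5 drops to a single bond. The one changed group is on C5, on both sides: a chlorine atom in the chloro member, and in the ethoxycarbonyl member an ethoxycarbonyl group, bonded through its carbonyl carbon. C5 has no part in C8-C1 or C8-C7, but it is an atom of C7-C5 and C2-C5, so the group stands on one of the atoms whose ring bonds change. It is next to C7, the atom that loses C8, and two ring bonds from C1, the atom that gains it.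

The reaction energies compared are electronic ones, for the gas phase; the same structures, those optimised at B3LYP-D3(BJ)/def2-SVP, are used at both levels; reaction energies are ranked with their signs, the more negative being the lower, and not ranked at 1.0 kcal/mol or less apart; right-hand side less left-hand side, taken between the reactant and the product, each at its lowest located minimum: that is either member's reaction energy.

At M06-2X/def2-TZVP the chloro member shows a reaction energy of -1.7 kcal/mol, the ethoxycarbonyl member one of -0.1 kcal/mol: a difference of 1.6 kcal/mol, and the chloro member lies lower.

At ωB97M-V/def2-TZVP, -1.6 kcal/mol is computed as the reaction energy of the chloro member, -0.1 kcal/mol as that of the ethoxycarbonyl member; the difference comes to 1.5 kcal/mol, and the lower value belongs to the chloro member.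

On paper, the ethoxycarbonyl member's reaction forwards and the chloro member's backwards add up to an exchange, whose energy is the ethoxycarbonyl member's reaction energy less the chloro member's.

As the level changes, the chloro member's reaction energy shifts by +0.1 kcal/mol, the ethoxycarbonyl member's by 0.0 kcal/mol; the difference was +1.6 kcal/mol and becomes +1.5 kcal/mol: a change of 0.1 kcal/mol.

For this class the count runs over 155 pairs, which draw on 129 reactions: this change of level shifts a reaction energy by 0.2 kcal/mol and the difference within a pair by 0.1 kcal/mol, median sizes; in eight pairs out of ten the difference changes by at most 0.3 kcal/mol; 61 pairs can be ranked at M06-2X/def2-TZVP, and at ωB97M-V/def2-TZVP the ranking is unchanged in 58, reversed in none and lost, as too close, in 3; this pair is part of that count.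

For a pair of the class that was not counted, no correction is applied: the difference at M06-2X/def2-TZVP is taken over at ωB97M-V/def2-TZVP, and eight times out of ten that misses by 0.3 kcal/mol or less; in 58 of the 61 ranked pairs the lower member stays the same; single reaction energies are shifted at least twice as much, 0.2 kcal/mol against 0.1 kcal/mol in the median; what is measured is the change of level, not the error of either level.

This pair's own difference changes by 0.1 kcal/mol between the two settings, within the rule's 0.3 kcal/mol; the chloro member stays the lower member, at M06-2X/def2-TZVP and at ωB97M-V/def2-TZVP.

How often such an estimate holds was counted on some computed cases of the class; for further cases it may hold less often.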